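`CC(=O)[CH:2]=[N+:3]=[N-:4].COC(=O)[C:1]#[N:5]`

What changes in this step, and what margin do I keep on a further step of its class?

An acetyl group sits on C2 and a methyl ester group sits on C1 in the drawing: `CC(=O)[CH:2]=[N+:3]=[N-:4].COC(=O)[C:1]#[N:5]>>COC(=O)[C:1]1=[N:5][N:4]=[N:3][C@H:2]1C(C)=O`. The step drawn here, read from left to right, is a 1,3-dipolar cycloaddition of a diazo compound to a nitrile.

On the left, the diazo compound has C2 as its carbon end, which also carries one hydrogen. C2 is doubly bonded to N3, and N3 is doubly bonded to the terminal N4. N3 bears a positive formal charge and N4 a negative one. In the nitrile partner, C1 is joined directly to the carbonyl carbon of the ester and triply bonded to the terminal N5. On the right stands one neutral molecule, with a five-membered ring made of C1, N5, N4, N3 and C2. Two new bonds close this ring: C2-C1 forms between the two carbons, and N4-N5 forms between the two terminal nitrogens. No bond is broken outright. C2-N3, double on the left, drops to a single bond, and C1-N5, triple on the left, is double on the right. The formal charges on N3 and N4 are gone. C2 is now a ring carbon drawn with one defined configuration.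

The comparison is of electronic energies in the gas phase; the geometries come from B3LYP-D3(BJ)/def2-SVP and stay the same at both levels; a reaction energy is the difference between the separate, relaxed molecules of the two sides. This step's reaction energy reads -6.7 kcal/mol at M06-2X/def2-TZVP and -11.6 kcal/mol at ωB97M-V/def2-TZVP, a shift of -4.9 kcal/mol. In this class, with 63 steps counted, the median shift is -4.5 kcal/mol, with eight of ten between -5.3 kcal/mol and -3.9 kcal/mol; among those counted, this step lies inside that span. As to a further step of the class, take 4.5 kcal/mol off its reaction energy at M06-2X/def2-TZVP to estimate the one at ωB97M-V/def2-TZVP; 0.8 kcal/mol is the margin, as far as that span reaches from the median; what the margin covers is the shift's spread among the counted steps, not the error of either level. For this step the rule yields -6.7 kcal/mol less 4.5 kcal/mol, that is -11.2 kcal/mol, against -11.6 kcal/mol at ωB97M-V/def2-TZVP; the difference, 0.4 kcal/mol, is inside the margin.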